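`CC[CH:1]=[N+:9]=[N-:4].C[C:3]#[C:5]C1CCC1`

The ring in which the bonds change has five atoms, C1, N9 and N4 from one partner and C3 and C5 from the other, and the reaction as drawn is `CC[CH:1]=[N+:9]=[N-:4].C[C:3]#[C:5]C1CCC1>>CC[C@@H:1]1[N:9]=[N:4][C:5](C2CCC2)=[C:3]1C`. As drawn, from left to right, this step is a 1,3-dipolar cycloaddition of a diazo compound to an alkyne. In `CC[CH:1]=[N+:9]=[N-:4]`, C1 carries an ethyl group and one hydrogen and is joined to N9, the central nitrogen, which bears the formal positive charge; N4 stands at the open end of the chain and bears the formal negative charge. In `C[C:3]#[C:5]C1CCC1`, C3 carries a methyl group, C5 carries the cyclobutyl ring, and C3-C5 is the triple bond. Two bonds form: C1-C3 and N4-C5. The ends of the three-atom chain thus meet the two ends of the triple bond, with C1 going to the methyl-bearing carbon and N4 to the cyclobutyl-bearing carbon. C1-N9 drops to a single bond, C3-C5 is drawn double in the new ring, and N9-N4 is drawn double on both sides. The product `CC[C@@H]1N=NC(C2CCC2)=C1C` has a five-membered ring and carries no formal charge, and every atom of both partners reappears in it.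

The setting, unless another is named: electronic energy, B3LYP-D3(BJ)/def2-SVP, the gas phase, with a barrier measured from the complex of the two partners. The bond orders are of Wiberg's kind, in the IAO basis. The two pairs of atoms that have to meet are C1 with C3 and N4 with C5, and the bonds to watch along the path are therefore C1-C3 and N4-C5. In the calculation, 1% into the stretch of the path in which the bonds change, the electronic energy at B3LYP-D3(BJ)/def2-SVP in the gas phase stands at 11.3 kcal/mol above the complex of the two partners; C1-C3 is 2.63 Å long (bond order 0.06), N4-C5 is 2.63 Å long (0.05). How high is the barrier that separates the two partners from the ring? The calculation finds an 18.5 kcal/mol barrier in electronic energy above the complex of the two partners at B3LYP-D3(BJ)/def2-SVP in the gas phase, set beside a 20.5 kcal/mol barrier in electronic energy above the complex of the two partners at ωB97M-V/def2-TZVP//B3LYP-D3(BJ)/def2-SVP in the gas phase. Where does the transition state lie? 31% of the stretch of the path in which the bonds change lies before the transition state. How far have the two forming bonds come at that saddle point? Early or late is judged here by the bond orders: on average the two forming bonds have come 26% of their way at the transition state (early under 40%, late over 60%), which makes it early; the place on the way, in per cent of the stretch, is a second measure. The path has a single stage.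

Then C1-C3 and N4-C5 are read once again, now with C1, C3, N4 and C5 all in the ring: 98% into the stretch of the path in which the bonds change, the electronic energy at B3LYP-D3(BJ)/def2-SVP in the gas phase stands at 35.0 kcal/mol below the complex of the two partners; C1-C3 is 1.55 Å long (bond order 0.98), N4-C5 is 1.55 Å long (0.99). The path goes on beyond the point at 98% of that stretch: the energy there is still 14.1 kcal/mol above the minimum at the product end of the path. The step has a reaction energy that comes to -49.1 kcal/mol in electronic energy between the minima at the two ends of the path at B3LYP-D3(BJ)/def2-SVP in the gas phase.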